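What does the step `C[Si](C)(C)[C@@H:9]1[CH:1]=[N:4][CH2:2]1>>C[Si](C)(C)/[CH:9]=[CH:1]\[N:4]=[CH2:2]` do to its bonds, and what barrier does it carry?

A trimethylsilyl group sits on C9, and the same carbon bears one hydrogen, which makes C9 the one stereocentre of the reactant. C9 has two neighbours in the ring: C1, a methine carbon with one hydrogen, and C2, a methylene carbon with two hydrogens. N4 stands between C1 and C2 and carries neither hydrogen nor substituent. C1 and N4 share a double bond, while C2 is joined to N4 by a single bond. The silicon atom carries three methyl groups, and its bond to C9 stands on both sides of the arrow. The reactant is a four-membered ring with one nitrogen atom and one carbon-nitrogen double bond. As drawn, from left to right, this step is a four-electron ring opening of a 1-azetine.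

C9-C2 breaks, and it is the one bond on the list that breaks. In the same step, C9-C1 rises to a double bond, N4-C2 rises to a double bond, and C1-N4 drops to a single bond. Every hydrogen stays on its carbon, and the silyl group stays on C9. The product is an open chain with the new double bonds C9-C1 and N4-C2 at its two ends. C9 now bears the silyl group and one hydrogen as an alkene carbon, and C2 has become a methylene end on nitrogen. The stereocentre at C9 is gone, and as drawn the silyl group and N4 stand cis across C9-C1.

Both barriers are electronic energies in the gas phase, counted from the reactant at its lowest located minimum, on geometries from B3LYP-D3(BJ)/def2-SVP. 30.4 kcal/mol at B3LYP-D3(BJ)/def2-SVP, 33.3 kcal/mol at ωB97M-V/def2-TZVP: this step's barrier moves by +2.9 kcal/mol between the two. Over 328 steps of the class, computed alike, that change has a median of +3.7 kcal/mol; its middle eight tenths run from +2.7 kcal/mol to +5.3 kcal/mol: this step lies inside that span. A next step of this class computed alike: its barrier at B3LYP-D3(BJ)/def2-SVP plus the class's median, give or take 1.6 kcal/mol, is what to expect at ωB97M-V/def2-TZVP: it held in eight of ten or more of these steps. This step's own sum, 34.1 kcal/mol, misses its barrier at ωB97M-V/def2-TZVP by 0.8 kcal/mol: within the allowance.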